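A: On seeing `C/[C:4](N)=[N:9]\[NH:8][C:3](=O)O` beside `C[C@@:4]1(N)[NH:8][N:9]1[C:3](=O)O`, the forecaster thought of two events packed into a single step. It pictured the carboxyl carbon C3 shifting across the nitrogen-nitrogen bond while N8 would swing over to C4.

B: Read it off the drawing for me.

A: In the open chain N8 carries a hydrogen and the carboxyl carbon C3. N9 is doubly bonded to C4, and C4 bears a methyl and an amino group. In the product C4, N8 and N9 make a three-membered ring, and the carboxyl group sits on N9. The whole change is `C/[C:4](N)=[N:9]\[NH:8][C:3](=O)O>>C[C@:4]1(N)[N:9]([C:3](=O)O)[NH:8]1`.

B: What did the forecaster make of the energetics?

A: The forecaster reasoned that the conjugation of the open chain would be given up on ring closure. It expected the product to lie above the reactant, and it inferred that the transition state should therefore be late.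

B: And the height of the climb?

A: The forecaster argued that a migrating carbon would be only weakly bound at the midpoint of its shift. It reasoned that the cost of closing the small ring would have to be paid in the same step. In the forecaster's view the amino group would make C4 a poor target for N8, which should push the barrier up further.

B: What about the geometry?

A: The forecaster expected the bond from N8 to C3 to be considerably stretched. It expected the contact from N8 to C4 to be still somewhat long but committed.

B: Then the calculation. Start with the geometry at the saddle point.

A: The reacting atoms C3, N8, N9 and C4 form a ring of four atoms there, and the vibration along the path has a single imaginary frequency of 379i cm-1. The optimised structure has N8-C4 measuring 1.57 Å at the transition state, against N8-C4 measuring 1.48 Å at the product end of the path. On that closing contact, the blind forecast of 2.00 Å for N8-C4 at the transition state came out 0.43 Å too long.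

B: And the bond that has to let go?

A: It starts as N8-C3 measuring 1.37 Å at the reactant end of the path, and the saddle point shows N8-C3 measuring 1.50 Å at the transition state. The forecast of 1.90 Å for N8-C3 came out 0.40 Å too long.

B: Where is C3 relative to N9?

A: The computed geometry has C3-N9 measuring 1.73 Å, and N8-C3 at the transition state, 1.50 Å, is shorter than C3-N9, 1.73 Å.

B: How far have the bonds come?

A: A convention to begin with: bond orders are Wiberg bond orders in the IAO basis and charges are IAO charges, at B3LYP-D3(BJ)/def2-SVP. Then N8-C4 stands at 79% of its change in bond order at the transition state, and C3-N9 stands at 47% of its change in bond order. For the third bond, N8-C3 stands at 35% of its change in bond order.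

B: And overall?

A: On average the three forming and breaking bonds stand at 54% of their change in bond order. As to where the saddle point lies on the path, the blind forecast that the transition state would be late does not hold: this is a central transition state.

B: Which motion does the imaginary mode carry?

A: C3-N9 makes up 74% of the stretching of the three forming and breaking bonds in the imaginary mode.

B: Now the energies. What is the convention?

A: Throughout, energies are given in electronic energy at ωB97M-V/def2-TZVP//B3LYP-D3(BJ)/def2-SVP in the gas phase, unless something else is named, and a barrier is counted from the minimum at the reactant end of the path. The ring product comes with a reaction energy in electronic energy between the minima at the two ends of the path at ωB97M-V/def2-TZVP//B3LYP-D3(BJ)/def2-SVP in the gas phase that comes to 27.0 kcal/mol.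

B: And the climb itself?

A: The geometry level alone yields a barrier in electronic energy above the minimum at the reactant end of the path at B3LYP-D3(BJ)/def2-SVP in the gas phase that comes to 78.2 kcal/mol. The calculation then finds a barrier in electronic energy above the minimum at the reactant end of the path at ωB97M-V/def2-TZVP//B3LYP-D3(BJ)/def2-SVP in the gas phase that comes to 72.6 kcal/mol.

B: How does that compare with the figure put forward from the structures alone?

A: For the height, the blind forecast of 65.0 kcal/mol for the barrier in electronic energy above the minimum at the reactant end of the path at ωB97M-V/def2-TZVP//B3LYP-D3(BJ)/def2-SVP in the gas phase came out 7.6 kcal/mol too low.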